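How far along its path does the saddle point of this azide and alkyne step lie, and where does that stand among steps of its kind?

Let us start at the reactant end of the path, before any bond has started to change, and read the reaction as drawn: `CC(C)[N:9]=[N+:4]=[N-:2].C[C:7]#[C:1]Br>>CC(C)[n:9]1[n:4][n:2][c:7](C)[c:1]1Br`. As drawn, from left to right, this step is a 1,3-dipolar cycloaddition of an azide to an alkyne.

At this end there are two molecules with no bond between them. The azide is `CC(C)[N:9]=[N+:4]=[N-:2]`. Its three nitrogens form an unbranched chain. N9 carries the isopropyl group, N4 stands in the middle with a formal positive charge, and N2 stands at the open end with a formal negative charge. N4 and N2 carry no further group. As drawn, N9 is joined to N4 by a double bond, and N4 is joined to N2 by a double bond as well. The alkyne is `C[C:7]#[C:1]Br`. Its two reacting carbons, C7 and C1, share a triple bond. C7 carries a methyl group and C1 carries a bromine atom.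

Now pair up the atoms. The drawing joins the two ends of the azide chain to the two alkyne carbons in one particular way: N9, the nitrogen with the isopropyl group, goes to C1, the carbon with the bromine, and N2 goes to C7, the carbon with the methyl group. So two bonds form, N9-C1 and N2-C7. Nothing breaks as drawn. Three bonds stay in place and go down in bond order: N9-N4, N4-N2 and C1-C7.

The product is `C[c:7]1[n:2][n:4][n:9](C(C)C)[c:1]1Br`. Walking around its ring, the atoms run N9, N4, N2, C7, C1 and back to N9. Each group stays where it was: the isopropyl group on N9, the methyl group on C7 and the bromine on C1. The carbon with the bromine is therefore a direct neighbour of the nitrogen with the isopropyl group.

Between these two ends stands the saddle point, where the reacting atoms N9, N4, N2, C7 and C1 form a ring of five atoms.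

At B3LYP-D3(BJ)/def2-SVP in the gas phase: electronic energies, counted from the complex of the two partners; a bond's progress is the share made of its change in Wiberg bond order between the path's two ends. The barrier comes to 19.7 kcal/mol, the reaction energy to -71.1 kcal/mol. The saddle point in numbers: N9-C1 2.18 Å (bond order 0.27) and N2-C7 2.25 Å (bond order 0.26). The 145 steps of its class, computed alike, have a median of 22% for how far the two forming bonds have come at the saddle point, and eight of ten lie between 21% and 24%; here it is 21% on the mean: this step lies at the lower edge of that span, within a point of its end. Cut in two at their median reaction energy, -66.6 kcal/mol, these steps stand so: the more downhill half has its saddle points at a median of 21%, the other half at 22%: within a point of each other: in this class the two halves do not part; this step is of the more downhill half. Its class beside two others computed alike, in the order of their median reaction energies; each gives that median and the median of how far the bonds have come at the saddle points: this step's class, 145 steps: -66.6 kcal/mol, 22%; a Claisen-type [3,3]-sigmatropic rearrangement of an allyl vinyl or allyl aryl ether, sulfide or amine, 2,117 steps: -16.3 kcal/mol, 44%; a [1,5]-sigmatropic hydrogen shift, 508 steps: -3.4 kcal/mol, 49%. In this step's class the bonds have come within 2 points of the class's median in eight of ten or more of the steps: so much to allow for on a next step of the class.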